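What exactly changes in this bicyclic compound, atom by atom, when it comes apart into two molecules?

Start with the groups at the reacting atoms, which can be read straight from the drawing, `O=[N+]([O-])[C:3]1=[C:2](C(F)(F)F)[C@@H:8]2[C:9](Cl)=[CH:11][C@H:10]1[CH2:1][CH2:6]2>>O=[N+]([O-])[c:3]1[cH:10][cH:11][c:9](Cl)[cH:8][c:2]1C(F)(F)F.[CH2:6]=[CH2:1]`: the nitro group stands on C3, next to C10, while the trifluoromethyl group on C2 and the chlorine on C9 both stand next to C8.

The step drawn here, read from left to right, is a retro-Diels-Alder loss of an alkene from a bicyclooctadiene to an arene.

Now take the reactant, `O=[N+]([O-])[C:3]1=[C:2](C(F)(F)F)[C@H:8]2[CH2:6][CH2:1][C@@H:10]1[CH:11]=[C:9]2Cl`, piece by piece. It is a bicyclic diene with eight ring carbons. C8 and C10 are its bridgeheads, each carrying one hydrogen. Three bridges of two carbons each join them: the doubly bonded pair C2 and C3, the doubly bonded pair C9 and C11, and the methylene pair C1 and C6. Each ring of the bicycle has six members.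

Two bonds break, C10-C1 and C8-C6, and these are the two that tie the saturated bridge to the bridgeheads. The methylene pair comes away as ethene, `[CH2:6]=[CH2:1]`, and C6-C1 rises to a double bond. The other product, `O=[N+]([O-])[c:3]1[cH:10][cH:11][c:9](Cl)[cH:8][c:2]1C(F)(F)F`, is a benzene ring made of C3, C10, C11, C9, C8 and C2, with the chlorine para to the nitro group and the trifluoromethyl group ortho to it.

Every bond of that ring already stands in the reactant, so the step joins no two atoms that were apart. C10-C3, C10-C11, C9-C8 and C8-C2, drawn single in the reactant, gain double-bond character in the ring, and the drawn double bonds C2-C3 and C11-C9 become ring bonds of the same kind. C8 and C10 each end with one hydrogen and two ring neighbours.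

One set of geometries, optimised at B3LYP-D3(BJ)/def2-SVP, serves both levels; each reaction energy is taken between the separate, relaxed molecules of the two sides; the energies are electronic, in the gas phase.

At M06-2X/def2-TZVP this step's reaction energy is 2.7 kcal/mol; at ωB97M-V/def2-TZVP it is 6.3 kcal/mol: a shift of +3.6 kcal/mol.

Over 174 counted steps of this class, shifts run from +2.9 kcal/mol to +3.8 kcal/mol in eight cases of ten, with a median of +3.3 kcal/mol; among those counted, this step lies inside that span.

Given a further step of the class, add 3.3 kcal/mol to the value at M06-2X/def2-TZVP, and the result estimates that step's reaction energy at ωB97M-V/def2-TZVP, usually to within 0.5 kcal/mol, that span's farthest reach from its median; the margin is on the shift between the two levels alone, not on how accurate either level is.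

Applied to this step, the rule turns 2.7 kcal/mol into 6.0 kcal/mol (plus 3.3 kcal/mol); at ωB97M-V/def2-TZVP the calculation gives 6.3 kcal/mol, 0.3 kcal/mol away, inside the margin; the rule aside, 3.6 kcal/mol separates the value at M06-2X/def2-TZVP from the value at ωB97M-V/def2-TZVP.

How often such an estimate holds was counted on some computed cases of the class; for further cases it may hold less often.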